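`C[C:4]#[CH:9].C[S:6][OH:1]>>C/[CH:4]=[CH:9]/[S@:6](C)=[O:1]`

`FC(F)(F)[C:4]#[CH:9].C[S:6][OH:1]>>C[S@@:6](/[CH:9]=[CH:4]/C(F)(F)F)=[O:1]`

One class holds both reactions shown: taken from left to right as drawn, either one is a syn addition of a sulfenic acid to an alkyne over five centres, giving the vinyl sulfoxide.

The single change between the two structures is the group on C4: the methyl member carries a methyl group there, the trifluoromethyl member a trifluoromethyl group. On the left-hand side of each reaction stand two separate molecules: the terminal alkyne, with C9 at its end and C4 next to it, and the same sulfenic acid, in which S6 carries O1 and O1 carries H1. On the right-hand side stands one molecule, the vinyl sulfoxide. Its new bonds are C4-H1 and C9-S6, and O1-H1 is gone. The bond C4-C9 is triple on the left-hand side and double on the right-hand side; the sulfur-oxygen bond is drawn single on the left-hand side and double on the right-hand side. The changed group sits on C4 on both sides, on an atom whose bonds change.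

Lower means more negative or less positive, and a lower member is named only where the two differ by more than 1.0 kcal/mol; the structures of reactants and products were optimised once, at B3LYP-D3(BJ)/def2-SVP, and both levels use them; right-hand side less left-hand side, taken between the separate, relaxed molecules of the two sides: that is either member's reaction energy; only the level changes; the reaction energies stay electronic and in the gas phase. At B3LYP-D3(BJ)/def2-SVP the reaction energy of the methyl member is -24.7 kcal/mol and that of the trifluoromethyl member -32.3 kcal/mol: the trifluoromethyl member is lower in reaction energy by 7.6 kcal/mol. At B3LYP-D3(BJ)/def2-TZVP, -31.4 kcal/mol is computed as the reaction energy of the methyl member, -39.2 kcal/mol as that of the trifluoromethyl member; the two differ by 7.8 kcal/mol, with the trifluoromethyl member the lower. Run the trifluoromethyl member's reaction forwards and the methyl member's backwards, on paper: the energy of that exchange is the trifluoromethyl member's reaction energy less the methyl member's. On going from B3LYP-D3(BJ)/def2-SVP to B3LYP-D3(BJ)/def2-TZVP the reaction energy of the methyl member shifts by -6.7 kcal/mol, the one of the trifluoromethyl member by -6.9 kcal/mol; the difference between the two changes by 0.2 kcal/mol, from -7.6 kcal/mol to -7.8 kcal/mol. The count for this class covers 279 pairs built from 200 reactions: a pair's difference changes by a median of 0.5 kcal/mol, against 5.9 kcal/mol for a reaction energy alone, both as sizes; in eight pairs out of ten the change is 1.2 kcal/mol or less; 191 pairs can be ranked at B3LYP-D3(BJ)/def2-SVP, and at B3LYP-D3(BJ)/def2-TZVP the ranking is unchanged in 155, reversed in none and lost, as too close, in 36; this pair is one of the pairs counted for the class. If a pair is a new one of this class, take the difference at B3LYP-D3(BJ)/def2-TZVP to be its value at B3LYP-D3(BJ)/def2-SVP: within 1.2 kcal/mol of that value eight times out of ten; in 155 of the 191 ranked pairs the lower member stays the same; a difference changes by 0.5 kcal/mol in the median, a reaction energy on its own shifts by 5.9 kcal/mol: at least twice as much; what is measured is the change of level, not the error of either level. Held against that rule, this pair's difference changes by 0.2 kcal/mol, within the rule's 1.2 kcal/mol; the ranking is the same both times: the trifluoromethyl member lies lower at B3LYP-D3(BJ)/def2-SVP and at B3LYP-D3(BJ)/def2-TZVP.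

How often such an estimate holds was counted on some computed cases of the class; for further cases it may hold less often.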